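What happens to the barrier of this furan cycloaddition when I change the group on the side chain of the aldehyde?

Let us begin with the drawing, because a good deal can be read from it. Here is the reaction for the difluoromethyl member: `Br[c:4]1o[cH:3][cH:1][cH:8]1.FC(F)C[CH:5]=[O:6]>>FC(F)C[C@H:5]1[C@@:4]2(Br)O[C@H:3]([CH:1]=[CH:8]2)[O:6]1`. The ring partner, `Br[c:4]1[cH:8][cH:1][cH:3]o1`, carries bromine on C4. C4 and C3 are the two ring carbons bonded to the ring oxygen, and C3 bears a hydrogen. C8 is joined to C4, C1 is joined to C3, and C1 and C8 are joined to each other. The other partner, `[O:6]=[CH:5]CC(F)F`, is an aldehyde. C5 is its carbonyl carbon and O6 its oxygen, and C5 is joined to a methylene carbon that carries the difluoromethyl group.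

Two bonds form: C4-C5 and C3-O6. C5-O6 drops to a single bond, C4-C8 and C1-C3 each drop to a single bond, and C8-C1 rises to a double bond. The product is `FC(F)C[C@@H:5]1[O:6][C@H:3]2[CH:1]=[CH:8][C@:4]1(Br)O2`, in which C3 bears both the ring oxygen and O6, and C4 keeps its bromine. In each of the five members, the reacting atoms form a ring of six atoms at the transition state.

The bromine-bearing ring is the same throughout, and the aldehyde is what varies. The other four aldehydes are `[O:6]=[CH:5]Cc1ccoc1` for the 3-furyl member, `COC(=O)OC[CH:5]=[O:6]` for the methoxycarbonyloxy member, `[O:6]=[CH:5]Cc1ccco1` for the 2-furyl member and `[O:6]=[CH:5]CF` for the fluoro member. In every one of them, the varied group stands on the methylene carbon bonded to C5. Sorting by the atom that joins the group to that methylene carbon gives two sets. The fluoro member has a fluorine there, and the methoxycarbonyloxy member has an oxygen. The difluoromethyl, 2-furyl and 3-furyl members have a carbon there. The two furyl groups are one ring joined at two different places: 2-furyl through the carbon next to its ring oxygen, and 3-furyl through the carbon beyond that one.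

What would one expect from these drawings alone? The forecaster reasoned that the barrier would depend mainly on how low the empty orbital of the carbonyl could be pushed. The forecaster expected that the fluoro member would have the lowest barrier, since a fluorine on the methylene carbon should be the closest and strongest inductive acceptor. The methoxycarbonyloxy member should come next, since its oxygen on that carbon would withdraw strongly. The difluoromethyl member should come after it, since its two fluorines would pull on the carbonyl from one carbon further out. The forecaster judged that the two furyl groups would withdraw weakly, and it expected that they would give the two highest barriers. The forecaster argued that 2-furyl would withdraw more than 3-furyl, so the 2-furyl member should sit below the 3-furyl member.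

Now we can turn to the calculation. What follows is electronic energy at ωB97M-V/def2-TZVP on geometries from B3LYP-D3(BJ)/def2-SVP in the gas phase, with each barrier counted from the separated molecules, wherever nothing else is named. Each member's transition state is the exo one; the endo paths are not compared here. The blind forecast that the barriers would rise in the order the fluoro member, the methoxycarbonyloxy member, the difluoromethyl member, the 2-furyl member and the 3-furyl member does not hold: in rising order of the barrier in electronic energy above the separated molecules at ωB97M-V/def2-TZVP//B3LYP-D3(BJ)/def2-SVP in the gas phase: the difluoromethyl member, 22.6 kcal/mol, and the fluoro member, 23.2 kcal/mol, about the same; the 2-furyl member, 24.4 kcal/mol, and the methoxycarbonyloxy member, 24.4 kcal/mol, and the 3-furyl member, 24.8 kcal/mol, about the same. Across the five, the calculation finds a range of 2.2 kcal/mol between the lowest and the highest value of the barrier in electronic energy above the separated molecules at ωB97M-V/def2-TZVP//B3LYP-D3(BJ)/def2-SVP in the gas phase in the series.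

Next, let us look at the bonds at the transition state. Bond orders are Wiberg bond orders in the IAO basis, at B3LYP-D3(BJ)/def2-SVP. The transition state is central in all five members. Bond by bond, C4-C5 has made 58% of its change in bond order at the transition state of the difluoromethyl member, and C3-O6 has made 40% of its change in bond order. Turning to the 3-furyl group, C4-C5 has made 61% of its change in bond order at the transition state of the 3-furyl member, and C3-O6 has made 41% of its change in bond order. Among the other three, on average the two forming bonds stand at 50% of their change in bond order at the transition state of the methoxycarbonyloxy member; on average the two forming bonds stand at 50% of their change in bond order at the transition state of the 2-furyl member; on average the two forming bonds stand at 50% of their change in bond order at the transition state of the fluoro member.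

How evenly do the two bonds change? The saddle points carry a synchronicity of 0.81 at the transition state of the difluoromethyl member, a synchronicity of 0.81 at the transition state of the 3-furyl member and a synchronicity of 0.84 at the transition state of the methoxycarbonyloxy member. Beside these stand a synchronicity of 0.84 at the transition state of the 2-furyl member and a synchronicity of 0.82 at the transition state of the fluoro member.

Now we come to the two ends of each reaction, the separate molecules and the product. The calculation gives a reaction energy for the difluoromethyl member of -3.3 kcal/mol in electronic energy between the separate, relaxed molecules of the two sides at ωB97M-V/def2-TZVP//B3LYP-D3(BJ)/def2-SVP in the gas phase. Next comes a reaction energy for the 3-furyl member of -1.1 kcal/mol in electronic energy between the separate, relaxed molecules of the two sides at ωB97M-V/def2-TZVP//B3LYP-D3(BJ)/def2-SVP in the gas phase. The carbonate side chain brings a reaction energy for the methoxycarbonyloxy member of -1.7 kcal/mol in electronic energy between the separate, relaxed molecules of the two sides at ωB97M-V/def2-TZVP//B3LYP-D3(BJ)/def2-SVP in the gas phase. Then there is a reaction energy for the 2-furyl member of -2.2 kcal/mol in electronic energy between the separate, relaxed molecules of the two sides at ωB97M-V/def2-TZVP//B3LYP-D3(BJ)/def2-SVP in the gas phase. The fifth value is a reaction energy for the fluoro member of -2.6 kcal/mol in electronic energy between the separate, relaxed molecules of the two sides at ωB97M-V/def2-TZVP//B3LYP-D3(BJ)/def2-SVP in the gas phase.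

Does the reaction energy go along with the barrier here?

Among the five members, in every pair that differs in both, the lower barrier in electronic energy above the separated molecules at ωB97M-V/def2-TZVP//B3LYP-D3(BJ)/def2-SVP in the gas phase goes with the lower reaction energy between the separate, relaxed molecules of the two sides; in two further pairs the barrier differs though the reaction energy does not.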